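`[CH2:3]=[CH:9][CH:8]=[CH2:6].Clc1ccccc1[CH:1]=[O:2]`

Student: What changes in this ring closure when the diene carries a bromine atom on C6 in place of a hydrogen?

Tutor: That one group is the whole difference between the two reactions. The hydrogen member starts from `[CH2:3]=[CH:9][CH:8]=[CH2:6]` and the bromo member from `Br/[CH:6]=[CH:8]/[CH:9]=[CH2:3]`, and each meets the aldehyde `Clc1ccccc1[CH:1]=[O:2]`. Here is the bromo reaction as drawn: `Br/[CH:6]=[CH:8]/[CH:9]=[CH2:3].Clc1ccccc1[CH:1]=[O:2]>>Clc1ccccc1[C@H:1]1[CH2:3][CH:9]=[CH:8][C@@H:6](Br)[O:2]1`. Read the labels with care. Two bonds form, C3-C1 at one end of the diene and C6-O2 at the other. C1-O2, C3-C9 and C8-C6 each drop to a single bond, and C9-C8 rises to a double bond. The product ring holds six atoms: C1, C3, C9, C8, C6 and O2. The bromine stands on C6, an atom that gains a bond, while C3 at the other end of the diene carries hydrogens in both members.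

That leaves several questions open. What does the group do to the barrier? How long is each new bond at the transition state? What charge sits on C6?

Take the barrier to begin with. Unless something else is named, an energy here is an electronic energy at ωB97M-V/def2-TZVP on geometries from B3LYP-D3(BJ)/def2-SVP in the gas phase and a barrier is counted from the separated molecules. In the calculation, from the hydrogen member to the bromo member the barrier in electronic energy above the separated molecules at ωB97M-V/def2-TZVP//B3LYP-D3(BJ)/def2-SVP in the gas phase goes down by 1.1 kcal/mol, from 23.3 kcal/mol to 22.2 kcal/mol.

Now look inside the transition states. In each member the reacting atoms there form a ring of six atoms, in an endo arrangement. Charges are IAO charges and bond orders are Wiberg bond orders in the IAO basis, at B3LYP-D3(BJ)/def2-SVP.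

Begin with the bond at the carbon that carries the group. The optimised structures have C6-O2 at 1.96 Å at the transition state of the hydrogen member, and C6-O2 at 1.99 Å at the transition state of the bromo member. Then move to the other end of the diene, where C3-C1 at the transition state of the hydrogen member, 2.09 Å, is longer than that bond at the transition state of the bromo member, 2.02 Å. Back on the carbon that carries the group, the charge on C6 at the transition state of the bromo member, -0.06 e, is more positive than that at the transition state of the hydrogen member, -0.12 e. For the remaining atoms of the two new bonds, the two members are about the same in the charge on C3, the charge on C1 and the charge on O2, all at the transition state.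

How evenly do the new bonds develop in the hydrogen member? C3-C1 and C6-O2 are about equally far along at the transition state of the hydrogen member. As for the position along the path, the transition state is central in both members.

At the product end of the step, the reaction energy in electronic energy between the separate, relaxed molecules of the two sides at ωB97M-V/def2-TZVP//B3LYP-D3(BJ)/def2-SVP in the gas phase for the hydrogen member, -26.5 kcal/mol, and that for the bromo member, -27.5 kcal/mol, are about the same. A second pair of barriers stands beside the first: the barrier in electronic energy above the separated molecules at B3LYP-D3(BJ)/def2-SVP in the gas phase for the hydrogen member, 18.1 kcal/mol, and that for the bromo member, 17.8 kcal/mol, are about the same.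

And the C3-C1 distance at the transition state, does it go along with the barrier in this pair?

In this pair the lower barrier in electronic energy above the separated molecules at ωB97M-V/def2-TZVP//B3LYP-D3(BJ)/def2-SVP in the gas phase goes with the shorter C3-C1 distance at the transition state.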